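Start with what sits on the reacting atoms as drawn: `Cl[C:6](=[CH2:5])[CH:2]=[O:7].C1C[CH:9]=[CH:8]1>>Cl[C:6]1=[CH:2][O:7][C@@H:9]2CC[C@@H:8]2[CH2:5]1`. The step drawn here, read from left to right, is a hetero-Diels-Alder reaction of a heterodiene with an alkene. Which molecule is the heterodiene? It is `[CH2:5]=[C:6](Cl)[CH:2]=[O:7]`, a chain of C5, C6, C2 and O7. C5 is a methylene end, C6 carries the chlorine, and C2 is an aldehyde carbon with one hydrogen and a double bond to O7. And the alkene? It is `[CH:9]1=[CH:8]CC1`, a four-membered ring whose double bond C8-C9 has one hydrogen on each carbon and a ring methylene group next to each. Which bonds change? C5-C8 forms and O7-C9 forms. C5-C6, C2-O7 and C8-C9 each drop to a single bond, and C6-C2 rises to a double bond. What is new in the product, `Cl[C:6]1=[CH:2][O:7][C@@H:9]2CC[C@@H:8]2[CH2:5]1`? A ring of six atoms, O7 among them, fused to the four-membered ring at C8 and C9, with the chlorine on its double bond. The two barriers are taken from the separated molecules; one level serves throughout, B3LYP-D3(BJ)/def2-SVP in the gas phase, for geometries and harmonic frequencies too; in this class two molecules meet at the saddle point. The zero-point energy is the vibrational energy left at absolute zero; the saddle point's share less the starting point's is added to the electronic barrier. A correction of +1.8 kcal/mol leads from this step's barrier of 12.9 kcal/mol in electronic energy to 14.7 kcal/mol with zero-point energy. 153 steps of the class are counted: their median correction is +1.7 kcal/mol, and four of five run from +1.4 kcal/mol to +2.0 kcal/mol; this step's correction lies inside that range. An estimate for a further step of the class: its electronic barrier and 1.7 kcal/mol on top, give or take 0.3 kcal/mol; at least four counted steps in five bear that out. Checked on this step itself: 14.6 kcal/mol from the rule, 14.7 kcal/mol from the calculation, a distance of 0.1 kcal/mol, inside the margin.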